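`[OH-:8].C[S:9](=O)(=O)[N:6]1C[CH2:4]1`

Bonds first. O8-C4 has to form, and C4-N6 has to break. The whole step is `[OH-:8].C[S:9](=O)(=O)[N:6]1C[CH2:4]1>>C[S:9](=O)(=O)[N-:6]C[CH2:4][OH:8]`. I will read each end of it before I touch a number.

One partner is `[OH-:8]`, a hydroxide ion. It is a single oxygen with one hydrogen and a formal negative charge. That oxygen is O8.

The other partner is `C[S:9](=O)(=O)[N:6]1C[CH2:4]1`. It has a three-membered ring of one nitrogen and two carbons. The nitrogen is N6. Outside the ring, N6 is bonded to S9. S9 carries two oxygens and a methyl group. This is a methylsulfonyl group. The two ring carbons look the same as drawn. Both are methylene ends. The label C4 marks the one that takes O8. The other ring carbon has no label, and it stays bonded to N6.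

The product is `C[S:9](=O)(=O)[N-:6]C[CH2:4][OH:8]`. I trace it from the sulfur end. S9 is still bonded to N6. N6 is bonded to the unlabelled carbon, that carbon is bonded to C4, and C4 carries O8 as a hydroxyl group. The ring is gone. C4-N6 is lost. The formal negative charge now sits on N6, so it has passed from O8 to N6 in the drawn structures. The total charge is minus one at both ends.

That settles the drawing. Four questions stay open. How high is the climb? Where on the path does the transition state lie? Do O8-C4 and C4-N6 change together, or one after the other? In how many stages does the path run?

I fix my terms now. What follows is electronic energy at B3LYP-D3(BJ)/ma-def2-SVP (with p functions on hydrogen) in a conductor-like polarizable continuum model of methanol wherever nothing else is named, with each barrier counted from the complex of the two partners; the geometries were optimised in that medium too. For the bonds, the bond orders are of Wiberg's kind, in the IAO basis.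

I start at the reactant end. There are two contacts to watch, the distance from O8 to C4 and the ring bond C4-N6. 1% into the stretch of the path in which the bonds change, the electronic energy at B3LYP-D3(BJ)/ma-def2-SVP (with p functions on hydrogen) in a conductor-like polarizable continuum model of methanol stands at 6.2 kcal/mol above the complex of the two partners; O8-C4 is 2.59 Å long (bond order 0.04), C4-N6 is 1.50 Å long (0.89).

Now the top of the climb. I take its height. The climb comes out as a barrier in electronic energy above the complex of the two partners at B3LYP-D3(BJ)/ma-def2-SVP (with p functions on hydrogen) in a conductor-like polarizable continuum model of methanol that comes to 12.7 kcal/mol, and as a barrier in electronic energy above the complex of the two partners at ωB97M-V/def2-TZVP//B3LYP-D3(BJ)/ma-def2-SVP (with p functions on hydrogen) in a conductor-like polarizable continuum model of methanol that comes to 10.6 kcal/mol.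

Next, its place. The transition state comes at 37% of the stretch of the path in which the bonds change. I set that place against the progress of the bonds. Judged by how far the bond changes have come, the transition state is early.

I walk on toward the product end. The atoms to look at are the same ones, O8 and C4 on one side, C4 and N6 on the other. 74% into the stretch of the path in which the bonds change, the electronic energy at B3LYP-D3(BJ)/ma-def2-SVP (with p functions on hydrogen) in a conductor-like polarizable continuum model of methanol stands at 4.9 kcal/mol below the complex of the two partners; O8-C4 is 1.84 Å long (bond order 0.70), C4-N6 is 2.12 Å long (0.17).

Now the order of the two changes. Each bond has its own mark on the path. O8-C4 is half changed at 55% of the stretch of the path in which the bonds change, and C4-N6 is half changed at 45% of that stretch.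

One question remains, the number of stages. The path runs in one stage.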